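`O=C(C[C@@:8]1([Cl:7])[N:4]=[N:6]1)C(F)(F)F`

The bonds at stake are C8-N4 and C8-N6, in the step `O=C(C[C@@:8]1([Cl:7])[N:4]=[N:6]1)C(F)(F)F>>O=C(C[C:8][Cl:7])C(F)(F)F.[N:4]#[N:6]`. The step drawn here, read from left to right, is a loss of dinitrogen from a diazirine to a carbene. The reactant, `O=C(C[C:8]1([Cl:7])[N:4]=[N:6]1)C(F)(F)F`, is built on a three-membered ring of one carbon and two nitrogens. C8 is the ring carbon, bonded to N4 and N6, and it also carries the chlorine Cl7 and a methylene group. That methylene group links C8 to a carbonyl carbon, which bears a trifluoromethyl group. N4 and N6 are joined to each other by a double bond in the ring. The product side holds two separate molecules. C8-N4 and C8-N6 both break, and no pair of atoms that is unbonded in the reactant is bonded on the product side. One product is dinitrogen, `[N:4]#[N:6]`, made of N4 and N6 alone, each bonded to the other and to nothing else; N4-N6, drawn double in the ring, is drawn triple here. The other product is the carbene, `O=C(C[C:8][Cl:7])C(F)(F)F`, which holds every remaining atom of the reactant. In it C8 is drawn with two neighbours and bears no hydrogen. No formal charge is drawn on either side. The class is one in which one molecule becomes two; a reaction energy here is the product side's energy less the reactant side's, taken between the separate, relaxed molecules of the two sides; energies, geometries and harmonic frequencies alike come from B3LYP-D3(BJ)/def2-SVP, gas phase. This step has an electronic reaction energy of 14.7 kcal/mol; with zero-point energy it stands at 10.7 kcal/mol: a correction of -4.0 kcal/mol. Zero-point energy is what vibrations hold even at absolute zero; where one molecule splits, some of its vibrations turn into translation and rotation of the two parts, which takes from the product side's zero-point energy. Class aside, over 8,144 computed steps in which one molecule becomes two, none larger than 24 non-hydrogen atoms, -3.8 kcal/mol is the median correction, and from -5.0 kcal/mol to -2.4 kcal/mol lie four in five; so a step of no known class is estimated by its electronic reaction energy less 3.8 kcal/mol, with 1.4 kcal/mol as the margin. For the 107 steps counted in this class alone the correction has a median of -4.1 kcal/mol and spans -4.4 kcal/mol to -3.2 kcal/mol in four cases of five; this step lies inside that range. The reaction energy with zero-point energy of a further step of this class is estimated by its electronic reaction energy less 4.1 kcal/mol, the margin being 0.9 kcal/mol, as far as that range reaches from the median; the two margins come from how far the corrections scatter; the error of the level itself is in neither. Here the rule by the count of molecules yields 10.9 kcal/mol and the calculation 10.7 kcal/mol: a gap of 0.2 kcal/mol, inside that rule's margin of 1.4 kcal/mol. Worked with the class's median, 14.7 kcal/mol less 4.1 kcal/mol comes to 10.6 kcal/mol, 0.1 kcal/mol from the computed 10.7 kcal/mol, inside the class's margin of 0.9 kcal/mol; of the two the class's rule lands nearer. B3LYP-D3(BJ)/def2-SVP puts this step's electronic reaction energy too high: on the same geometries ωB97M-V/def2-TZVP gives +8.8 kcal/mol.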